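Question: for the rearrangement `O[CH2:5][O:6][N:1]=[O:2]>>O[CH2:5][N+:1](=[O:2])[O-:6]`, how high is the barrier, how long are the two changing bonds at the saddle point, and where on the path does the transition state lie?

On seeing `[O:2]=[N:1][O:6][CH2:5]O` and `[O:2]=[N+:1]([O-:6])[CH2:5]O`, the forecaster thought of a shift of a carbon atom between two neighbouring atoms. As drawn, C5 is bonded to O6 in the reactant and to N1 in the product. C5-O6 breaks and C5-N1 forms, within one molecule and with nothing else taking part. N1 and O6 are bonded to each other throughout, so C5, N1 and O6 make up a three-membered ring at the transition state, with O2 outside it. C5 also carries a hydroxyl group, which stays in place.

The forecaster reasoned that such a shift should be costly. It reasoned that the carbon would have to be pulled away from its oxygen before it could bind to the nitrogen, since overlap with both neighbours at once was thought to be poor in so tight a triangle. The forecaster pictured a nitrite fragment held weakly to a carbon with positive character. The hydroxyl oxygen on C5 was expected to donate a lone pair into that carbon, and the forecaster concluded that the price of stretching the carbon-oxygen bond would be reduced by this. The barrier was therefore guessed to be tall, yet below what a plain alkyl group would show.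

For the geometry, the forecaster argued that a stabilised migrating carbon should leave both partial bonds stretched. The breaking bond was expected to stand beyond its resting length, and the forming bond was expected to be the longer of the two. The forecaster judged that both bonds would stand about midway in their change, and it reasoned that the transition state should therefore count as central.

Now the calculation, beginning with the geometry. The optimised reactant has a C5-O6 distance of 1.43 Å at the reactant end of the path. At the saddle point the departing carbon shows a C5-O6 distance of 2.16 Å at the transition state. For this breaking bond, the forecast of 1.90 Å for C5-O6 came out 0.26 Å too short. The new bond is met next: the same structure has a C5-N1 distance of 2.18 Å, to be set beside a C5-N1 distance of 1.53 Å at the product end of the path. The blind forecast of 2.05 Å for C5-N1 at the transition state came out 0.13 Å too short, which counts as a hit. The stationary point carries a single imaginary frequency of 627i cm-1, and within that mode C5-O6 makes up 98% of the stretching of the two forming and breaking bonds in the imaginary mode.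

The next question is how far each bond has come. A convention is needed here: by bond order is meant the Wiberg bond order in the IAO basis, by charge the IAO charge, at B3LYP-D3(BJ)/def2-SVP. The two bonds to carbon appear with a bond order of 0.23 for C5-O6 at the transition state and a bond order of 0.22 for C5-N1. Inside the nitrogen-oxygen part, the computed structure has a bond order of 1.39 for O6-N1 and a bond order of 1.63 for N1-O2. Counted as progress, C5-O6 has covered 81% of the way to its product bond order, whereas C5-N1 has covered 25% of the way to its product bond order. Against the guess that both bonds would stand about midway, C5-O6 lies beyond that point and C5-N1 falls short of it. As to the sequence, along the path C5-O6 changes before C5-N1, and the path runs in one stage. Averaging settles the place on the path: on average the two forming and breaking bonds stand at 53% of their change in bond order at the transition state. Regarding that place, the blind forecast that the transition state would be central holds: this is a central transition state.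

The charges can be followed on the same atoms. O6 goes from -0.30 e on O6 at the reactant end of the path to -0.46 e on O6 at the transition state. C5 has 0.15 e on C5 at the reactant end of the path and 0.13 e on C5 at the transition state.

What remains is the energy. Throughout, energies are given in electronic energy at ωB97M-V/def2-TZVP//B3LYP-D3(BJ)/def2-SVP in the gas phase, unless something else is named, and a barrier is counted from the minimum at the reactant end of the path. The two ends of the path are separated by a 1.5 kcal/mol reaction energy in electronic energy between the minima at the two ends of the path at ωB97M-V/def2-TZVP//B3LYP-D3(BJ)/def2-SVP in the gas phase. Two other functionals are given for the climb before the reference one. One of them yields a 54.7 kcal/mol barrier in electronic energy above the minimum at the reactant end of the path at B3LYP-D3(BJ)/def2-SVP in the gas phase. Another yields a 61.9 kcal/mol barrier in electronic energy above the minimum at the reactant end of the path at M06-2X/def2-TZVP//B3LYP-D3(BJ)/def2-SVP in the gas phase. The answer to the first part of the question is a 58.3 kcal/mol barrier in electronic energy above the minimum at the reactant end of the path at ωB97M-V/def2-TZVP//B3LYP-D3(BJ)/def2-SVP in the gas phase. The blind forecast of 48.0 kcal/mol for the barrier in electronic energy above the minimum at the reactant end of the path at ωB97M-V/def2-TZVP//B3LYP-D3(BJ)/def2-SVP in the gas phase came out 10.3 kcal/mol too low.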